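Let us begin with the drawing on the board. We have a four-membered carbon ring, and one of its ring carbons bears both an aromatic ring and a carbonyl group. For the phenyl member we write `c1ccc([C:8]2([C:6](=[O:2])[N-:5][Cl:7])CCC2)cc1>>c1ccc([C:8]2([N:5]=[C:6]=[O:2])CCC2)cc1.[Cl-:7]`. The other member carries a 4-pyridyl group in place of the phenyl group, with the same labels: `c1cc([C:8]2([C:6](=[O:2])[N-:5][Cl:7])CCC2)ccn1`.

Now we read the bonds off the drawing. The varied group stands on C8. That atom is itself a reacting atom: C8-C6 breaks and C8-N5 forms. N5 carries the formal negative charge and the chlorine, and N5-Cl7 breaks, sending away chloride. C6-N5 rises to a double bond, and the product carries an isocyanate group on the ring. The one change therefore sits directly on an atom that loses one bond and gains another.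

What does replacing phenyl by 4-pyridyl do to the barrier? And what happens at the transition state, both at C8 and further off at N5?

We start with the energy. What follows is electronic energy at ωB97M-V/def2-TZVP on geometries from B3LYP-D3(BJ)/ma-def2-SVP (with p functions on hydrogen) in a conductor-like polarizable continuum model of water, with each barrier counted from the reactant at its lowest located minimum, wherever nothing else is named; the geometries were optimised in that medium too. For the step as a whole, going from the phenyl member to the 4-pyridyl member raises the barrier in electronic energy above the reactant at its lowest located minimum at ωB97M-V/def2-TZVP//B3LYP-D3(BJ)/ma-def2-SVP (with p functions on hydrogen) in a conductor-like polarizable continuum model of water by 1.2 kcal/mol, from 21.1 kcal/mol to 22.3 kcal/mol.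

Next we take each transition state bond by bond. Bond orders are Wiberg bond orders in the IAO basis, at B3LYP-D3(BJ)/ma-def2-SVP (with p functions on hydrogen). The group stands on C8, and the bond to ask about now is the one that C8 gives up. How far has C8-C6 come against C8-N5, the bond that replaces it? At the transition state of the phenyl member, C8-C6 is further along than C8-N5, and C8-C6 is further along than C8-N5 at the transition state of the 4-pyridyl member.

Then comes N5-Cl7, the bond to the departing chlorine. Where does it stand against C8-C6? At the transition state of the phenyl member, N5-Cl7 is further along than C8-C6, and N5-Cl7 is further along than C8-C6 at the transition state of the 4-pyridyl member. And against C8-N5? At the transition state of the phenyl member, N5-Cl7 is further along than C8-N5, and N5-Cl7 is further along than C8-N5 at the transition state of the 4-pyridyl member.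

Now we set the two structures side by side, and the two members are about the same in the C8-N5 distance, the C8-C6 distance, the N5-Cl7 distance, the share of its change in bond order that C8-N5 has made, the share of its change in bond order that C8-C6 has made and the share of its change in bond order that N5-Cl7 has made, all at the transition state. Where on the path does this saddle point lie? The transition state is central in both members.

Where does the step end? Each member arrives at its isocyanate and chloride, and the reaction energy in electronic energy between the separate, relaxed molecules of the two sides at ωB97M-V/def2-TZVP//B3LYP-D3(BJ)/ma-def2-SVP (with p functions on hydrogen) in a conductor-like polarizable continuum model of water for the 4-pyridyl member, -34.5 kcal/mol, is higher than that for the phenyl member, -36.0 kcal/mol.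

Last, we put the two barriers from the geometry's own level on the board: the barrier in electronic energy above the reactant at its lowest located minimum at B3LYP-D3(BJ)/ma-def2-SVP (with p functions on hydrogen) in a conductor-like polarizable continuum model of water for the phenyl member, 12.6 kcal/mol, is lower than that for the 4-pyridyl member, 14.1 kcal/mol.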